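`Fc1cccc([C:9]2=[C:7](Cl)[C:1](=[O:2])[C:5](=[O:8])[O:10]2)c1`

A chlorine atom sits on C7 and a meta-fluorophenyl group sits on C9, and these two carbons share the ring double bond of the reactant. Next to C7 stands the carbonyl carbon C1, and next to C9 stands the ring oxygen O10. The reaction as drawn is `Fc1cccc([C:9]2=[C:7](Cl)[C:1](=[O:2])[C:5](=[O:8])[O:10]2)c1>>[O+:8]#[C-:5].Fc1cccc([C:9](=[O:10])[C:7](Cl)=[C:1]=[O:2])c1`.

As drawn, from left to right, this step is a loss of carbon monoxide from a furan-2,3-dione to an alpha-oxoketene.

What is the molecule on the left? In `[O:8]=[C:5]1[O:10][C:9](c2cccc(F)c2)=[C:7](Cl)[C:1]1=[O:2]` the ring has five members, which run O10, C5, C1, C7, C9 and back to O10. C1 and C5 are neighbouring carbonyl carbons. C1 carries O2 as a ketone, while C5 carries O8 and is bound to O10, which makes it the carbon of an ester group.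

What stands on the right? There are two molecules. The small one, `[C-:5]#[O+:8]`, holds only C5 and O8, drawn with a formal negative charge on C5 and a formal positive charge on O8. The other, `[O:2]=[C:1]=[C:7](Cl)[C:9](=[O:10])c1cccc(F)c1`, is an open chain. Its aryl ring is bound to C9, which is now a ketone carbon bearing O10. C9 is joined to C7, which bears the chlorine, and C7, C1 and O2 form the ketene unit.

Which bonds are gone, and which are new? O10-C5 breaks and C5-C1 breaks, and no pair of atoms unbound on the left is bonded on the right. What is new lies between atoms that were already neighbours. O10-C9 rises to a double bond, and C1-C7 rises to a double bond. C7-C9 drops to a single bond, and C5-O8 rises to a triple bond.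

Reaction energies are differences between the separate, relaxed molecules of the two sides; only the level of the energy changes: the geometries are those of B3LYP-D3(BJ)/def2-SVP; the comparison is of electronic energies in the gas phase.

This step's reaction energy is 25.7 kcal/mol at B3LYP/def2-SVP and 28.8 kcal/mol at B3LYP-D3(BJ)/def2-SVP: the reaction energy shifts by +3.1 kcal/mol.

Among the 350 steps counted for this class, the median shift is +3.0 kcal/mol and eight of ten fall between +2.6 kcal/mol and +3.2 kcal/mol; this step is among those counted and lies inside that span.

For a further step in this class, the estimate of the reaction energy at B3LYP-D3(BJ)/def2-SVP is the value at B3LYP/def2-SVP plus 3.0 kcal/mol; the margin is 0.4 kcal/mol, that span's farthest reach from its median; it is the shift's spread that the margin measures: how near either level comes to the true value is another matter.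

For this step the rule yields 25.7 kcal/mol plus 3.0 kcal/mol, that is 28.7 kcal/mol; the calculation at B3LYP-D3(BJ)/def2-SVP has 28.8 kcal/mol, 0.1 kcal/mol away, inside the margin. This step's reaction energy is better taken from ωB97M-V/def2-TZVP, which on the same geometries gives +20.3 kcal/mol.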